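How far off was the blind forecast for this step, item by item, and what does the calculation find?

Let us begin with what the forecaster had in front of it. It could see the structures, the bonds that change, the level, the medium and what was asked, and it could see no number of the calculation. The step as drawn is `C[C:8](C)=[O+:1][O-:3].FC(F)C[OH:9]>>C[C:8](C)([O:1][OH:3])[O:9]CC(F)F`. As drawn, from left to right, this step is a gas-phase addition of the O-H bond of a single water or alcohol molecule across a carbonyl oxide. To keep the two molecules apart by name: partner A is `C[C:8](C)=[O+:1][O-:3]`, which bears O1, O3 and C8, and partner B is `[OH:9]CC(F)F`, which bears H9 and O9. Reading the labels, C8 is the carbon that carries the two methyl groups, O1 is bonded to it, and O3 is the terminal oxygen on O1. In partner B, O9 carries H9 and the difluoroethyl group. On the product side, C8 bears both O1 and O9, and the former H9 is bonded to O3. C8-O9 forms, O3-H9 forms and O9-H9 breaks. C8-O1 drops to a single bond.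

The forecaster reasoned that the central carbon C8 would be a good acceptor and that the terminal oxygen O3 would be a good proton acceptor. It expected the two methyl groups on C8 to make the attack harder and to raise the barrier. The forecaster thought that the difluoroethyl group would reduce the nucleophilicity of O9. It reasoned that the same group would make H9 more acidic and that this should help the proton transfer. The forecaster concluded that the barrier would lie above the separated molecules. Turning to the geometry, the forecaster expected C8-O9 to stay long at the transition state. It expected O9-H9 to be stretched only slightly. The forecaster reasoned that both coordinates would remain distant from their product values. The forecaster concluded that the transition state would be early for an exothermic addition.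

Now to the calculated saddle point. The optimised structure has a single imaginary frequency of 926i cm-1. Of the stretching of the three forming and breaking bonds in the imaginary mode, O3-H9 makes up 53%, and of the stretching of the three forming and breaking bonds in the imaginary mode, O9-H9 makes up 45%. Of the stretching of the three forming and breaking bonds in the imaginary mode, C8-O9 makes up 2%.

Take the new carbon-oxygen bond next. The path ends with C8-O9 measuring 1.43 Å at the product end of the path, and the saddle point has C8-O9 measuring 2.12 Å at the transition state. The forecast of 1.95 Å for C8-O9 is 0.17 Å shorter than the calculated value. Now the hydroxyl bond of partner B. The path opens with O9-H9 measuring 1.00 Å at the reactant end of the path, and the saddle point has O9-H9 measuring 1.18 Å at the transition state. The forecast of 1.06 Å for O9-H9 is 0.12 Å shorter than the calculated value. The bond that H9 makes to the terminal oxygen comes out with O3-H9 measuring 1.27 Å, and the path ends with O3-H9 measuring 0.97 Å at the product end of the path. Set the two bonds to H9 side by side at the saddle point: O3-H9 at the transition state, 1.27 Å, is longer than O9-H9, 1.18 Å.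

Next come the energies. Barriers are counted from the separated molecules; unless something else is named they are given in electronic energy, in the gas phase, at ωB97M-V/def2-TZVP//B3LYP-D3(BJ)/def2-SVP. For the step from end to end, the calculation gives a reaction energy in electronic energy between the separate, relaxed molecules of the two sides at ωB97M-V/def2-TZVP//B3LYP-D3(BJ)/def2-SVP in the gas phase that comes to -40.8 kcal/mol. Each partner has to take on a new shape at the saddle point, and the electronic distortion energy of partner A at B3LYP-D3(BJ)/def2-SVP in the gas phase, 15.7 kcal/mol, is smaller than that of partner B, 20.4 kcal/mol. Against that cost stands an electronic interaction energy of -44.9 kcal/mol between the two distorted partners at the transition state at B3LYP-D3(BJ)/def2-SVP in the gas phase. Two barriers come next. One is a barrier in electronic energy above the complex of the two partners at ωB97M-V/def2-TZVP//B3LYP-D3(BJ)/def2-SVP in the gas phase that comes to 11.9 kcal/mol. The other is a barrier in electronic energy above the separated molecules at ωB97M-V/def2-TZVP//B3LYP-D3(BJ)/def2-SVP in the gas phase that comes to -4.0 kcal/mol. The blind forecast of 6.0 kcal/mol for the barrier in electronic energy above the separated molecules at ωB97M-V/def2-TZVP//B3LYP-D3(BJ)/def2-SVP in the gas phase lies 10.0 kcal/mol over the calculated value. Counted from the separated molecules this barrier is negative: the two first bind to a complex 15.9 kcal/mol below them, and the saddle point still lies below where they started.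

What remains is how far the bonds have come at the saddle point. The charges are IAO charges and the bond orders are of Wiberg's kind, in the IAO basis, at B3LYP-D3(BJ)/def2-SVP. The optimised structure has a bond order of 0.28 for C8-O9 at the transition state, beside a bond order of 0.41 for O3-H9 and a bond order of 0.48 for O9-H9. The bond from C8 to O1 stands at a bond order of 1.35 for C8-O1. Along the path the bonds change in one stage, and along the path O3-H9 and O9-H9 change together. C8-O9 has covered 29% of the way to its product bond order at the transition state. O3-H9 has covered 36% of the way to its product bond order, and O9-H9 has covered 34% of the way to its product bond order. On average the three forming and breaking bonds stand at 33% of their change in bond order. The same structure has a synchronicity of 0.94 at the transition state. As to its place along the path, the blind forecast that the transition state would be early holds: this is an early transition state.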